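The reaction as drawn is `COC(=O)C[N+:2](=[CH2:1])[O-:4].COC[N:8]=[CH2:3]>>COC[N:8]1[O:4][N:2](CC(=O)OC)[CH2:1][CH2:3]1`. On the left, N2 carries a formal positive charge and O4 a formal negative one. Besides O4, N2 holds the methylene end C1 and a methylene carbon that leads on to the ester group. The partner has the methylene end C3 double-bonded to N8, and N8 bears the methoxymethyl group. C1 and C3 carry only hydrogens beside their bonds to nitrogen.

Which bonds must change? C1-C3 forms and O4-N8 forms, C1-N2 drops to a single bond, and C3-N8 drops to a single bond. The product is a ring of five atoms: N8, O4, N2, C1 and C3.

As drawn, from left to right, this step is a 1,3-dipolar cycloaddition of a nitrone to an imine. This way round is one of two ways in which these two partners could add; calculation alone does not settle which way such partners take in an experiment.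

Where was the saddle point found? It and the minima on both sides were optimised at B3LYP-D3(BJ)/def2-SVP in the gas phase, and the saddle point has the exo shape. Every other level here is a single point on those structures.

How high is the barrier, and what separates the two ends? First, unless something else is named, barriers are counted from the separated molecules and given in electronic energy, in the gas phase, at B3LYP-D3(BJ)/def2-SVP. For the climb the calculation gives an 11.9 kcal/mol barrier above the separated molecules, in electronic energy at B3LYP-D3(BJ)/def2-SVP in the gas phase. Between the two ends lies a reaction energy of -4.7 kcal/mol between the separate, relaxed molecules of the two sides, in electronic energy at B3LYP-D3(BJ)/def2-SVP in the gas phase.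

What part does the dispersion term play in that barrier? At B3LYP-D3(BJ)/def2-SVP, in electronic energy, the D3(BJ) dispersion term lowers the barrier, counted from the separated molecules, by 6.1 kcal/mol. Leaving the term out gives an 18.0 kcal/mol barrier above the separated molecules, in electronic energy at B3LYP/def2-SVP//B3LYP-D3(BJ)/def2-SVP in the gas phase. The two ends then stand apart by a reaction energy of 1.5 kcal/mol between the separate, relaxed molecules of the two sides, in electronic energy at B3LYP/def2-SVP//B3LYP-D3(BJ)/def2-SVP in the gas phase.

What does a change of basis set give? The next single points carry a 16.8 kcal/mol barrier above the separated molecules, in electronic energy at B3LYP/6-31G(d)//B3LYP-D3(BJ)/def2-SVP in the gas phase. Beside it stands a reaction energy of -0.8 kcal/mol between the separate, relaxed molecules of the two sides, in electronic energy at B3LYP/6-31G(d)//B3LYP-D3(BJ)/def2-SVP in the gas phase. Going from B3LYP-D3(BJ)/def2-SVP to B3LYP/6-31G(d)//B3LYP-D3(BJ)/def2-SVP, in electronic energy in the gas phase, raises the barrier, counted from the separated molecules, by 4.9 kcal/mol.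

What do the two remaining levels give? The first brings an 18.0 kcal/mol barrier above the separated molecules, in electronic energy at M06-2X/6-311+G(d,p)//B3LYP-D3(BJ)/def2-SVP in the gas phase, paired with a reaction energy of -6.8 kcal/mol between the separate, relaxed molecules of the two sides, in electronic energy at M06-2X/6-311+G(d,p)//B3LYP-D3(BJ)/def2-SVP in the gas phase. Going from B3LYP-D3(BJ)/def2-SVP to M06-2X/6-311+G(d,p)//B3LYP-D3(BJ)/def2-SVP, in electronic energy in the gas phase, raises the barrier, counted from the separated molecules, by 6.1 kcal/mol. The second brings a 17.2 kcal/mol barrier above the separated molecules, in electronic energy at ωB97X-D/6-311+G(d,p)//B3LYP-D3(BJ)/def2-SVP in the gas phase, paired with a reaction energy of -4.8 kcal/mol between the separate, relaxed molecules of the two sides, in electronic energy at ωB97X-D/6-311+G(d,p)//B3LYP-D3(BJ)/def2-SVP in the gas phase. Going from B3LYP-D3(BJ)/def2-SVP to ωB97X-D/6-311+G(d,p)//B3LYP-D3(BJ)/def2-SVP, in electronic energy in the gas phase, raises the barrier, counted from the separated molecules, by 5.3 kcal/mol.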